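Bonds to make and break in `c1cc(ccc1C(C)(C)C)C(=O)N(C[CH:9]=[CH2:4])c1[c:1]ccc(Cl)c1C(Nc1cccc(C(O)=O)c1)=O>>[CH2:4][C@@H:9]1CN(c2c(c(Cl)cc[c:1]12)C(Nc1cccc(C(O)=O)c1)=O)C(c1ccc(cc1)C(C)(C)C)=O`: C9-C1 forms, C4-C9 becomes a single bond, and nothing is drawn as breaking. In kind, the step is a five-membered ring closure by an aryl radical on an allyl group.

Note to self on the drawn atoms. C1 is a ring carbon carrying the radical in the reactant, and its neighbour in that ring bears the amide nitrogen. The same nitrogen holds the allyl group, whose inner carbon is C9 and whose terminal methylene is C4. Also on the nitrogen sits the para-tert-butylbenzoyl group. Around the ring are a chlorine and a second amide, whose aryl group carries a carboxylic acid. In the product the radical is drawn on C4, and C9 is a stereocentre.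

Open questions: how long is C9-C1 in the transition state, how far has C4-C9 moved from its double-bond length there, how high does the barrier lie, and where does the step finish?

The reference for the alkene is C4-C9 measuring 1.33 Å at the path's start. Computed geometry gives C9-C1 at 2.30 Å at the saddle, next to C4-C9 measuring 1.35 Å at the saddle point. For comparison, the ring-closed structure has C9-C1 at 1.52 Å at the path's end, with C4-C9 measuring 1.48 Å at the path's end.

Now the energies: barriers start from the minimum on the reactant side, as gas-phase electronic energy. Behind the energies and geometries stands OrbMol v2 (a neural network potential). How high is the climb? The step needs a barrier of 2.1 kcal/mol. And where does it finish? The calculation gives a reaction energy of -34.7 kcal/mol, between the two end minima. The barrier is that of one initial conformer. The potential approximates ωB97M-V/def2-TZVPD.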